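A: Both paths start from the same molecule, `O=[N+]([O-])[C@H]1C=NC1`, and they part only in the alkene that comes out: the E-alkene on one path, the Z-alkene on the other. The molecule is a four-membered ring of three carbons and one nitrogen, with a nitro group on one ring carbon.

B: Which bonds change on each path?

A: The same ones. The E-alkene path is `O=[N+]([O-])[C@H:9]1[CH:8]=[N:6][CH2:5]1>>O=[N+]([O-])/[CH:9]=[CH:8]/[N:6]=[CH2:5]`, and the Z-alkene path is `O=[N+]([O-])[C@H:9]1[CH:8]=[N:6][CH2:5]1>>O=[N+]([O-])/[CH:9]=[CH:8]\[N:6]=[CH2:5]`. C9-C5 breaks and the ring opens. C9-C8 rises to a double bond. N6-C5 rises to a double bond. C8-N6 drops to a single bond. Counted as drawn, one bond breaks, three change order, and none forms. No hydrogen moves between atoms.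

B: C8 starts in the double bond of the ring and ends in the alkene, is that right?

A: Yes. The chain has its double bonds at C9-C8 and N6-C5, with C8-N6 single between them.

B: Then the list of bonds shows no fork at all. Where does the fork lie?

A: In the arrangement across C9-C8. The open chain runs from a methylene end on N6 through C8 to C9, which keeps the nitro group. In `[CH2:5]=[N:6]/[CH:8]=[CH:9]/[N+](=O)[O-]` the nitro group and N6 stand trans across that double bond, in `[CH2:5]=[N:6]/[CH:8]=[CH:9]\[N+](=O)[O-]` cis. C9 is a stereocentre in the ring and stops being one in either chain.

B: Then the questions are plain. How far has the ring opening come at each transition state? How high is each barrier? What separates the two saddle points? Where do the two chains end up relative to the ring?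

A: Take the transition states. For the language of bonds and atoms, by bond order is meant the Wiberg bond order in the IAO basis, by charge the IAO charge, at B3LYP-D3(BJ)/def2-SVP. On the position along the path, the transition state is central in both paths.

B: And C9-C5, the bond that breaks, with C5 at its end?

A: Set side by side, the two paths are about the same in the share of its change in bond order that C9-C5 has made and the charge on C5, all at the transition state.

B: Now the heights. How high does each path go from the ring?

A: The convention comes in here: barriers are counted from the reactant at its lowest located minimum; unless something else is named they are given in electronic energy, in the gas phase, at ωB97M-V/def2-TZVP//B3LYP-D3(BJ)/def2-SVP. The calculation finds that from the E-alkene path to the Z-alkene path the barrier in electronic energy above the reactant at its lowest located minimum at ωB97M-V/def2-TZVP//B3LYP-D3(BJ)/def2-SVP in the gas phase goes up by 7.3 kcal/mol, from 32.3 kcal/mol to 39.6 kcal/mol.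

B: Which path does that put in front of the other?

A: In the calculation, the E-alkene path is favoured over the Z-alkene path, of the paths computed.

B: What differs between the two saddle points, then? C9 carries the nitro group and stands in the alkene that names each path. What charge does it hold in each?

A: The calculation assigns a charge of -0.17 e on C9 at the E-alkene transition state, and beside it stands a charge of -0.19 e on C9 at the Z-alkene transition state.

B: Now the far end of each path, the ring against each open chain. What energy separates them?

A: For the two open chains as computed, the reaction energy in electronic energy between the separate, relaxed molecules of the two sides at ωB97M-V/def2-TZVP//B3LYP-D3(BJ)/def2-SVP in the gas phase on the E-alkene path, -5.0 kcal/mol, is lower than that on the Z-alkene path, -2.0 kcal/mol.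

B: One question remains. What do the two barriers look like with the method used for the geometries?

A: The calculation has it that the barrier in electronic energy above the reactant at its lowest located minimum at B3LYP-D3(BJ)/def2-SVP in the gas phase on the E-alkene path, 28.8 kcal/mol, is lower than that on the Z-alkene path, 35.1 kcal/mol.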